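`CC1(c2cccnc2)C[C:1](=[O+:2][O-:8])C1`

Methylene groups stand on both sides of the reacting carbon C1 in the step as drawn, `CC1(c2cccnc2)C[C:1](=[O+:2][O-:8])C1>>CC1(c2cccnc2)C[C:1]2(C1)[O:2][O:8]2`. As drawn, from left to right, this step is a closure of a carbonyl oxide to a dioxirane. The reactant is a cyclobutane that bears the carbonyl oxide. Another carbon of its four-membered ring holds a methyl group and a pyridine ring, and the pyridine ring is attached through a carbon one atom removed from its nitrogen. At C1 the drawing has a double bond to O2, which carries a formal positive charge, and O2 has a single bond to O8, which carries a formal negative charge. No hydrogen sits on C1, O2 or O8. The product, an isomer of the reactant, is a dioxirane in spiro union with the cyclobutane. Its new ring has three members, one carbon and two oxygens, and that carbon is shared by both rings. On the product side C1-O8 forms as a new bond, and C1-O2 drops to a single bond. No pair of atoms bonded in the reactant is left unbonded in the product. C1 has three bonded neighbours in the reactant and four in the product. The formal charges on O2 and O8 are gone in the product, where each of these oxygens has two single bonds. Throughout this class one molecule becomes another; energies, geometries and harmonic frequencies alike come from B3LYP-D3(BJ)/def2-SVP, gas phase; both reaction energies are differences between the reactant and the product, each at its lowest located minimum, product side less reactant side; free energies are for ideal gases at 298.15 K, each species at 1 atm; the entropy term of a correction is minus that temperature times the change of entropy, so a loss of entropy gives it a plus sign. For this step the calculation gives a reaction energy of -22.1 kcal/mol in electronic energy and of -20.9 kcal/mol in free energy: its correction is +1.2 kcal/mol. The entropy term alone comes to +0.8 kcal/mol: as many molecules leave as entered, and what changes is mostly vibration; zero-point energy and thermal enthalpy make up the other +0.4 kcal/mol of the correction. Whatever the class, over 17,607 computed steps in which one molecule becomes another, the largest with 26 non-hydrogen atoms, the median correction is +0.1 kcal/mol, four in five from -1.6 kcal/mol to +3.1 kcal/mol; for any such step of a class not counted here the rule by the count of molecules lets the electronic reaction energy stand as the estimate; margin 3.0 kcal/mol. Counting this class alone, 32 steps give a median correction of +1.1 kcal/mol, four in five between +0.3 kcal/mol and +1.6 kcal/mol; this step's own correction lies inside that range. On a further step of the class the estimate of the reaction energy in free energy is its electronic reaction energy plus 1.1 kcal/mol, with a margin of 0.8 kcal/mol, that range's farthest reach from its median, which covers at least four in five of the counted steps; the margins told here describe the correction's spread, not the reaction energy's accuracy; a class whose margin is over half of its median (0.8 kcal/mol on 1.1 kcal/mol) settles the correction's sign in four cases of five and leaves its size between +0.3 kcal/mol and +1.6 kcal/mol: the sign carries over, the amount does not. On this step the rule by the count of molecules adds nothing: -22.1 kcal/mol against -20.9 kcal/mol computed, 1.2 kcal/mol apart, inside the count's margin of 3.0 kcal/mol. Worked with the class's median, -22.1 kcal/mol plus 1.1 kcal/mol comes to -21.0 kcal/mol, which lies 0.1 kcal/mol from the computed -20.9 kcal/mol, inside the class's margin of 0.8 kcal/mol; of the two the class's rule lands nearer.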